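The forecaster had the drawn structures before it, along with the bonds that change, the level and the medium, and it had no number from the calculation. The reaction as drawn is `[CH2:2]=[O+:3][O-:6].CC(C)[C:1](C)=[CH2:5]>>CC(C)[C@@:1]1(C)[CH2:2][O:3][O:6][CH2:5]1`.

The step drawn here, read from left to right, is a 1,3-dipolar cycloaddition of a carbonyl oxide to an alkene.

Partner A is `[CH2:2]=[O+:3][O-:6]`, which bears C2, O3 and O6, and partner B is `[CH2:5]=[C:1](C)C(C)C`, which bears C1 and C5.

What can be read off the drawing? Partner A is drawn with a positive charge on O3 and a negative charge on the terminal oxygen O6, and C2 is a methylene carbon joined to O3. In partner B, C1 carries a methyl group and an isopropyl group, and C5 is a bare methylene. Two bonds form, C2-C1 and O6-C5. C2-O3 and C1-C5 each drop to a single bond. The product is a ring of five atoms with an oxygen-oxygen bond in it.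

What barrier did the structures promise? The forecaster reasoned that partner A was a very reactive dipole. It reasoned that the gap between the frontier orbitals of the dipole and those of an ordinary alkene was small. The forecaster expected that reactivity to show in the height of the barrier. It expected a slight increase as well, since the carbon-carbon bond must form at the substituted carbon C1.

What shape should the saddle point have? The forecaster pictured O6 coming close to the open methylene C5. It reasoned that the methyl and isopropyl groups would push C2 back from C1. The O6-C5 distance should then be the shorter of the two, and C2-C1 should be the longer one.

Where on the path should the saddle point lie? The forecaster argued that a strongly exothermic reaction should reach its saddle point early. Both forming bonds should still be long there, in its view.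

How high is the climb? Barriers are counted from the complex of the two partners; unless something else is named they are given in electronic energy, in the gas phase, at ωB97M-V/def2-TZVP//B3LYP-D3(BJ)/def2-SVP. The calculation gives a barrier in electronic energy above the complex of the two partners at ωB97M-V/def2-TZVP//B3LYP-D3(BJ)/def2-SVP in the gas phase that comes to 5.2 kcal/mol. The blind forecast of 10.0 kcal/mol for the barrier in electronic energy above the complex of the two partners at ωB97M-V/def2-TZVP//B3LYP-D3(BJ)/def2-SVP in the gas phase lies 4.8 kcal/mol over the calculated value.

What does the whole step deliver? For the two ends of the path there stands a reaction energy in electronic energy between the minima at the two ends of the path at ωB97M-V/def2-TZVP//B3LYP-D3(BJ)/def2-SVP in the gas phase that comes to -62.5 kcal/mol.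

What does each partner pay to reach the saddle point? The electronic distortion energy of partner B at B3LYP-D3(BJ)/def2-SVP in the gas phase, 3.4 kcal/mol, is smaller than that of partner A, 4.7 kcal/mol. The other term is an electronic interaction energy of -11.9 kcal/mol between the two distorted partners at the transition state at B3LYP-D3(BJ)/def2-SVP in the gas phase.

Where do the two forming bonds stand? The optimised structure places C2-C1 at 2.38 Å at the transition state. The forecast of 2.30 Å for C2-C1 is 0.08 Å shorter than the calculated value and counts as a hit.

The carbon-oxygen contact comes next. Here the calculation puts O6-C5 at 2.39 Å. The forecast of 2.02 Å for O6-C5 is 0.37 Å shorter than the calculated value.

For comparison, the finished ring has C2-C1 at 1.55 Å at the product end of the path and O6-C5 at 1.42 Å.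

The remaining question concerns the electrons. By bond order is meant the Wiberg bond order in the IAO basis, by charge the IAO charge, at B3LYP-D3(BJ)/def2-SVP. The saddle point carries a C2-C1 bond order of 0.23 at the transition state and an O6-C5 bond order of 0.21. Inside the partners it has a C2-O3 bond order of 1.41 and a C1-C5 bond order of 1.66.

What of the charge? Partner A has taken up 0.09 e of charge at the transition state, and partner B has given up 0.09 e of charge at the transition state. At the terminal oxygen the path has O6 with a charge of -0.44 e at the reactant end of the path and O6 with a charge of -0.40 e at the transition state. At the methylene it meets, the path has C5 with a charge of -0.32 e at the reactant end of the path and C5 with a charge of -0.23 e at the transition state.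

How far along is the step at its saddle point? C2-C1 has covered 22% of the way to its product bond order, and O6-C5 has covered 21% of the way to its product bond order. The two forming bonds have made 22% of their change in bond order on average. At the transition state, C2-C1 and O6-C5 are about equally far along, and the calculation assigns a synchronicity of 0.96 at the transition state. Along the path the bonds change in one stage. The blind forecast that the transition state would be early holds: the saddle point is early.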